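How high is the barrier for `CC(=O)OC[C@@:2]1([Se@:1](C)=[O:5])CCC[CH2:4]1>>CC(=O)OC[C:2]1=[CH:4]CCC1.C[Se:1][OH:5]`, and what does its transition state look like?

On seeing these structures, the forecaster pictured O5 reaching across to pull H4 off C4. As drawn, from left to right, this step is a selenoxide syn elimination.

Let us read the drawing slowly before going on. On the left, Se1 is bonded to C2 and carries a methyl group and O5. C2 is a ring carbon that also bears the arm with the ester group, and C4 is its neighbour in the ring. C4 holds H4. On the right, the ring has a double bond between C2 and C4, and the second product holds Se1, O5 and H4. So H4-C4 breaks, C2-Se1 breaks, H4-O5 forms, Se1-O5 drops to a single bond and C4-C2 rises to a double bond.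

The forecaster reasoned that all of this would happen in one motion. It thought that the reacting atoms would form a compact cyclic arrangement. The forecaster argued that a carbon-selenium bond to a tertiary centre should weaken as it stretched. It expected roughly equal progress in the three changing bonds. The forecaster pictured C2-Se1 as clearly stretched and H4-O5 as still long. That balance would make the transition state central, in the forecaster's view. The forecaster concluded that the compact geometry and the tertiary carbon-selenium bond would keep the barrier down.

Now we can turn to the calculation, and we need its conventions for bonds: the charges are IAO charges and the bond orders are of Wiberg's kind, in the IAO basis, at B3LYP-D3(BJ)/def2-SVP.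

Start with the bond to selenium. The path opens with C2-Se1 at 2.05 Å at the reactant end of the path. The optimised saddle point has C2-Se1 at 2.54 Å at the transition state. The forecast of 2.35 Å for C2-Se1 turned out 0.19 Å too short.

The hydrogen comes next. In the starting structure we find H4-C4 at 1.10 Å at the reactant end of the path. The computed structure of the saddle point carries H4-C4 at 1.30 Å at the transition state and H4-O5 at 1.31 Å. The forecast of 1.35 Å for H4-O5 turned out 0.04 Å too long, which counts as a hit. The new bond settles at H4-O5 at 0.98 Å at the product end of the path. Back at the saddle point, the four atoms around the new double bond show an angle H4-C4-C2-Se1 of 2° at the transition state.

Lengths alone are hard to compare across different atoms, so what do the bond orders say? That same structure has a bond order of 0.51 for H4-C4 at the transition state, a bond order of 0.38 for H4-O5 and a bond order of 0.40 for C2-Se1. The ring bond between the two carbons shows a bond order of 1.28 for C4-C2. Measured as progress, H4-O5 has covered 44% of the way to its product bond order. Likewise, H4-C4 has covered 46% of the way to its product bond order. For the bond to selenium, C2-Se1 has covered 49% of the way to its product bond order. H4-C4 and H4-O5 are about equally far along at the transition state, and at the transition state, C2-Se1 and H4-C4 are about equally far along. Across the set, the three forming and breaking bonds have made 46% of their change in bond order on average at the transition state. The blind forecast that the transition state would be central holds: this is a central transition state. As for its overall form, the path has a single stage.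

What happens to the charges on the two atoms of the selenium-oxygen unit? The path begins with Se1 with a charge of 1.05 e at the reactant end of the path, and the saddle point has Se1 with a charge of 0.67 e at the transition state. For the oxygen, we begin with O5 with a charge of -0.87 e at the reactant end of the path and reach O5 with a charge of -0.72 e at the transition state.

That leaves the energy, which was your opening question. The level is ωB97M-V/def2-TZVP//B3LYP-D3(BJ)/def2-SVP in the gas phase, the energies are given in electronic energy and a barrier is counted from the minimum at the reactant end of the path, unless something else is named. The step as a whole comes with a -6.9 kcal/mol reaction energy at ωB97M-V/def2-TZVP//B3LYP-D3(BJ)/def2-SVP in the gas phase, in electronic energy, between the minima at the two ends of the path. The climb to the saddle point is a 22.3 kcal/mol barrier at ωB97M-V/def2-TZVP//B3LYP-D3(BJ)/def2-SVP in the gas phase, in electronic energy, above the minimum at the reactant end of the path. The blind forecast of 17.0 kcal/mol for the barrier in electronic energy above the minimum at the reactant end of the path at ωB97M-V/def2-TZVP//B3LYP-D3(BJ)/def2-SVP in the gas phase turned out 5.3 kcal/mol too low.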